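`C[S:1]CC1CC1.C=CC[CH2:6][Br:9]`

Notes for later, on one step only. S1 carries a methyl group and a cyclopropylmethyl group, and it is neutral as drawn. C6 is a methylene that holds Br9 on one side and a second methylene on the other. The far end of that chain is a terminal alkene. The whole step as drawn: `C[S:1]CC1CC1.C=CC[CH2:6][Br:9]>>C=CC[CH2:6][S@+:1](C)CC1CC1.[Br-:9]`. Reading the two sides, S1-C6 forms and C6-Br9 breaks. S1 then has three carbon neighbours and a formal positive charge, and the bromine stands alone as bromide. The left side holds two neutral molecules, the right side a cation and an anion.

The step drawn here, read from left to right, is a bimolecular alkylation of a sulfide by an alkyl halide to a sulfonium salt.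

Now what one would expect from the structures alone. The forecaster reasoned that soft, polarizable sulfur should suit the soft carbon-bromine electrophile. It thought that the methyl and cyclopropylmethyl groups would leave S1 accessible. The forecaster judged that the unbranched primary carbon C6 should be open to attack. It reasoned that the double bond should stand too far from C6 to help the transition state. The forecaster thought bromide a good leaving group. The forecaster guessed the barrier from sulfide and primary bromide cases in a polar aprotic continuum. For the reaction energy the forecaster reasoned that the new sulfur-carbon bond and the solvation of the ions should roughly offset the lost carbon-bromine bond and the cost of charge separation. It expected a modestly downhill outcome.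

How high is the saddle point, then? Note the convention: unless something else is named, an energy here is an electronic energy at ωB97M-V/def2-TZVP on geometries from B3LYP-D3(BJ)/ma-def2-SVP (with p functions on hydrogen) in a conductor-like polarizable continuum model of acetonitrile, and a barrier is counted from the separated molecules; the geometries were optimised in that medium too. Starting from the bare electronic energy, the calculation arrives at a 17.8 kcal/mol barrier in electronic energy above the separated molecules at ωB97M-V/def2-TZVP//B3LYP-D3(BJ)/ma-def2-SVP (with p functions on hydrogen) in a conductor-like polarizable continuum model of acetonitrile. The blind forecast of 22.0 kcal/mol for the barrier in electronic energy above the separated molecules at ωB97M-V/def2-TZVP//B3LYP-D3(BJ)/ma-def2-SVP (with p functions on hydrogen) in a conductor-like polarizable continuum model of acetonitrile was 4.2 kcal/mol too high.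

The same saddle point can be quoted in other kinds of energy, so I go through them one at a time. First stop on the ladder is a 17.8 kcal/mol barrier in electronic energy with zero-point energy above the separated molecules at ωB97M-V/def2-TZVP//B3LYP-D3(BJ)/ma-def2-SVP (with p functions on hydrogen) in a conductor-like polarizable continuum model of acetonitrile. Enthalpy comes next, with an 18.3 kcal/mol barrier in enthalpy above the separated molecules at ωB97M-V/def2-TZVP//B3LYP-D3(BJ)/ma-def2-SVP (with p functions on hydrogen) in a conductor-like polarizable continuum model of acetonitrile. The next quantity is the one that enters a rate: the gap at a given temperature between the saddle point and the chosen starting state. The first free-energy entry is a 27.9 kcal/mol barrier in free energy (harmonic, 1 atm) above the separated molecules at ωB97M-V/def2-TZVP//B3LYP-D3(BJ)/ma-def2-SVP (with p functions on hydrogen) in a conductor-like polarizable continuum model of acetonitrile. Switching the treatment of the low modes brings a 30.1 kcal/mol barrier in free energy (low modes after Grimme, 1 atm) above the separated molecules at ωB97M-V/def2-TZVP//B3LYP-D3(BJ)/ma-def2-SVP (with p functions on hydrogen) in a conductor-like polarizable continuum model of acetonitrile. The standard state is the last switch, with a 26.0 kcal/mol barrier in free energy (harmonic, 1 M) above the separated molecules at ωB97M-V/def2-TZVP//B3LYP-D3(BJ)/ma-def2-SVP (with p functions on hydrogen) in a conductor-like polarizable continuum model of acetonitrile and a 28.2 kcal/mol barrier in free energy (low modes after Grimme, 1 M) above the separated molecules at ωB97M-V/def2-TZVP//B3LYP-D3(BJ)/ma-def2-SVP (with p functions on hydrogen) in a conductor-like polarizable continuum model of acetonitrile.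

So far every count began at the separated molecules. The two partners also sit together in a complex at the reactant end of the path. Counted from the complex of the two partners the barrier in electronic energy at B3LYP-D3(BJ)/ma-def2-SVP (with p functions on hydrogen) in a conductor-like polarizable continuum model of acetonitrile is 3.3 kcal/mol higher than counted from the separated molecules. One caution: in a basis of this size each partner borrows the other's basis functions once the two are close, which lowers the complex and the transition state by a few kcal/mol against the separated molecules (basis-set superposition). That minimum serves as a starting point of its own, whatever the kind of energy. With the complex as zero, the climb comes out as a 20.3 kcal/mol barrier in electronic energy above the complex of the two partners at ωB97M-V/def2-TZVP//B3LYP-D3(BJ)/ma-def2-SVP (with p functions on hydrogen) in a conductor-like polarizable continuum model of acetonitrile. The free-energy counterpart is a 21.7 kcal/mol barrier in free energy (harmonic, 1 atm) above the complex of the two partners at ωB97M-V/def2-TZVP//B3LYP-D3(BJ)/ma-def2-SVP (with p functions on hydrogen) in a conductor-like polarizable continuum model of acetonitrile. The low-mode switch brings a 20.7 kcal/mol barrier in free energy (low modes after Grimme, 1 atm) above the complex of the two partners at ωB97M-V/def2-TZVP//B3LYP-D3(BJ)/ma-def2-SVP (with p functions on hydrogen) in a conductor-like polarizable continuum model of acetonitrile.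

Now where the step leads. The path closes on a reaction energy in electronic energy between the minima at the two ends of the path at ωB97M-V/def2-TZVP//B3LYP-D3(BJ)/ma-def2-SVP (with p functions on hydrogen) in a conductor-like polarizable continuum model of acetonitrile that comes to -11.5 kcal/mol. The geometry level has a reaction energy in electronic energy between the minima at the two ends of the path at B3LYP-D3(BJ)/ma-def2-SVP (with p functions on hydrogen) in a conductor-like polarizable continuum model of acetonitrile that comes to -12.0 kcal/mol. Last comes a reaction energy in electronic energy between the separate, relaxed molecules of the two sides at ωB97M-V/def2-TZVP//B3LYP-D3(BJ)/ma-def2-SVP (with p functions on hydrogen) in a conductor-like polarizable continuum model of acetonitrile that comes to -7.9 kcal/mol. The blind forecast of -6.0 kcal/mol for the reaction energy in electronic energy between the separate, relaxed molecules of the two sides at ωB97M-V/def2-TZVP//B3LYP-D3(BJ)/ma-def2-SVP (with p functions on hydrogen) in a conductor-like polarizable continuum model of acetonitrile was 1.9 kcal/mol too high, which counts as a hit.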